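Notes to self, groups at the reacting atoms go down straight from the drawing. In `O=[C:7]=[CH:5]Cl`, chloroketene, C5 carries one chlorine and one hydrogen and is double-bonded to the carbonyl carbon C7. In `CC[C:3](C)=[C:6]=O`, ethylmethylketene, C3 carries an ethyl and a methyl group and is double-bonded to the carbonyl carbon C6. The single molecule on the product side is `CC[C@@:3]1(C)[C:7](=O)[C@H:5](Cl)[C:6]1=O`.

As drawn, from left to right, this step is a [2+2] cycloaddition of two ketenes to a cyclobutane-1,3-dione.

Two bonds form, and each joins a carbon of one ketene to a carbon of the other. C5-C6 forms between the chlorine-bearing carbon and the carbonyl carbon of the ethylmethylketene. C3-C7 forms between the carbon with the two alkyl groups and the carbonyl carbon of the chloroketene. Each carbonyl carbon thus bonds to the substituted end of its partner. Neither ketene keeps its carbon-carbon double bond: C5-C7 drops to a single bond, and C3-C6 drops to a single bond. The product has one ring of four carbon atoms. Its carbonyl groups sit on C6 and C7, and its stereocentres are C3 and C5, with the configuration drawn at both.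

In this class two molecules become one; a reaction energy here is the product side's energy less the reactant side's, taken between the separate, relaxed molecules of the two sides; the level is B3LYP-D3(BJ)/def2-SVP in the gas phase, for geometries and harmonic frequencies too. The electronic reaction energy of this step, -34.7 kcal/mol, becomes -31.5 kcal/mol with zero-point energy: the correction amounts to +3.2 kcal/mol. Joining two molecules into one turns part of their free motion into vibrations; each vibration holds zero-point energy even at absolute zero, and the product side carries more of that energy. Whatever the class, over 22,029 computed steps in which two molecules become one, the largest with 28 non-hydrogen atoms, around a median of +4.5 kcal/mol, four in five of the corrections lie from +3.4 kcal/mol to +5.6 kcal/mol; so a step of no known class is estimated by its electronic reaction energy plus 4.5 kcal/mol, with 1.1 kcal/mol as the margin. That count is mostly of cycloadditions, though, and a whole class of any kind can lie outside its margin. For the 52 steps counted in this class alone the correction has a median of +3.4 kcal/mol and spans +3.2 kcal/mol to +3.7 kcal/mol in four cases of five; the step told here stands at the lower end of that range. The reaction energy with zero-point energy of a further step of this class is estimated by its electronic reaction energy plus 3.4 kcal/mol, the margin being 0.3 kcal/mol (how far that range reaches from its median); a margin here is on the correction alone, not on the reaction energy's own accuracy. On this step, by the count of molecules alone, -34.7 kcal/mol plus 4.5 kcal/mol gives -30.2 kcal/mol, 1.3 kcal/mol from the computed -31.5 kcal/mol: outside the count's margin of 1.1 kcal/mol. The class's rule, worked likewise: -34.7 kcal/mol plus 3.4 kcal/mol gives -31.3 kcal/mol, 0.2 kcal/mol from the computed -31.5 kcal/mol, inside the class's margin of 0.3 kcal/mol; the nearer estimate is the class's.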